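I start from the drawing: `CC(C)(C)[C:6](/[CH:5]=[N:2]/C)=[C:8](\C)[CH3:4]>>CC(C)(C)/[C:6](=[CH:5]/[NH:2]C)[C:8](C)=[CH2:4]`. N2 carries a methyl group and a double bond to C5. C5 has one hydrogen and is joined to C6. C6 carries a tert-butyl group and a double bond to C8. C8 carries two methyl groups, and C4 is the carbon of one of them. H4 sits on C4.

Now I go through the bonds. H4-N2 forms. H4-C4 breaks. C4-C8 rises to a double bond. C8-C6 drops to a single bond. C6-C5 rises to a double bond. C5-N2 drops to a single bond. The hydrogen ends up on the nitrogen, and the methyl carbon ends up as a methylene end.

The step drawn here, read from left to right, is a [1,5] sigmatropic shift of hydrogen from a methyl group, cis to the imine carbon and facing the lone pair of nitrogen, to the nitrogen of a 1-azadiene, giving a dienamine.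

So what is open? How high is the barrier? What number stands there once I change the kind of energy? From which point do I count it? I take these in turn, and I need a convention for that.

The setting, unless another is named: electronic energy, ωB97M-V/def2-TZVP//B3LYP-D3(BJ)/def2-SVP, the gas phase; a barrier is measured from the reactant at its lowest located minimum.

I begin with bare electronic energy, and the calculation gives a 27.4 kcal/mol barrier at ωB97M-V/def2-TZVP//B3LYP-D3(BJ)/def2-SVP in the gas phase, in electronic energy, above the reactant at its lowest located minimum.

Next I add the vibrations at their zero point. That kind of energy gives a 24.5 kcal/mol barrier at ωB97M-V/def2-TZVP//B3LYP-D3(BJ)/def2-SVP in the gas phase, in electronic energy with zero-point energy, above the reactant at its lowest located minimum.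

Enthalpy is my next stop. The enthalpy of activation is the heat content of the saddle point minus the heat content of the reactant, each with its zero-point and thermal energy included. For this saddle point I get a 24.0 kcal/mol barrier at ωB97M-V/def2-TZVP//B3LYP-D3(BJ)/def2-SVP in the gas phase, in enthalpy, above the reactant at its lowest located minimum. I also check the geometry level: the barrier, counted from the reactant at its lowest located minimum, falls by 3.4 kcal/mol when enthalpy takes the place of electronic energy at B3LYP-D3(BJ)/def2-SVP in the gas phase.

Free energy comes next, and I keep every mode harmonic to begin with. The computed value is a 25.1 kcal/mol barrier at ωB97M-V/def2-TZVP//B3LYP-D3(BJ)/def2-SVP in the gas phase, in free energy (harmonic, 1 atm), above the reactant at its lowest located minimum.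

Then I treat the low modes differently. Their treatment after Grimme gives a 25.0 kcal/mol barrier at ωB97M-V/def2-TZVP//B3LYP-D3(BJ)/def2-SVP in the gas phase, in free energy (low modes after Grimme, 1 atm), above the reactant at its lowest located minimum.

The standard state is the last thing I vary. The harmonic treatment now gives a 25.1 kcal/mol barrier at ωB97M-V/def2-TZVP//B3LYP-D3(BJ)/def2-SVP in the gas phase, in free energy (harmonic, 1 M), above the reactant at its lowest located minimum. The Grimme treatment gives a 25.0 kcal/mol barrier at ωB97M-V/def2-TZVP//B3LYP-D3(BJ)/def2-SVP in the gas phase, in free energy (low modes after Grimme, 1 M), above the reactant at its lowest located minimum.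

Now the starting point. One molecule goes in, so there is one partner to count from. The path has a minimum of its own at the reactant end, and I take that as my zero now. From there I get a 27.4 kcal/mol barrier at ωB97M-V/def2-TZVP//B3LYP-D3(BJ)/def2-SVP in the gas phase, in electronic energy, above the minimum at the reactant end of the path.

Where does the step lead? It leads to the dienamine `C=C(C)/C(=C\NC)C(C)(C)C`.

The step has a reaction energy of -1.1 kcal/mol at ωB97M-V/def2-TZVP//B3LYP-D3(BJ)/def2-SVP in the gas phase, in electronic energy, between the minima at the two ends of the path.

It also has a reaction energy of -2.0 kcal/mol at B3LYP-D3(BJ)/def2-SVP in the gas phase, in electronic energy, between the minima at the two ends of the path.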